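Student: Here is the step I am stuck on, `CC(=O)[C:7]#[N+:6][N-:5]C.C[C:4](C)=[S:8]>>CC(=O)[C:7]1=[N:6][N:5](C)[C:4](C)(C)[S:8]1`. Which bonds change, how far have they come at the transition state, and how high is the barrier?

Tutor: Let us start with the frontier orbitals, and for that we need names for the two molecules. Partner A is `C[N-:5][N+:6]#[C:7]C(C)=O`, which bears N5, N6 and C7, and partner B is `C[C:4](C)=[S:8]`, which bears C4 and S8. The calculation places the HOMO of partner A at -6.5 eV at B3LYP-D3(BJ)/def2-SVP, with the LUMO of partner A at -1.5 eV at B3LYP-D3(BJ)/def2-SVP. For the other molecule it has the HOMO of partner B at -5.8 eV at B3LYP-D3(BJ)/def2-SVP, with the LUMO of partner B at -1.9 eV at B3LYP-D3(BJ)/def2-SVP. Each molecule brings one filled frontier orbital and one empty one, and two pairings across the molecules are open. Which pairing has the narrower gap? The gap from the HOMO of partner A to the LUMO of partner B at B3LYP-D3(BJ)/def2-SVP, 4.6 eV, is larger than the gap from the HOMO of partner B to the LUMO of partner A at B3LYP-D3(BJ)/def2-SVP, 4.3 eV. Keep that in mind while we turn to the drawing.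

As drawn, from left to right, this step is a 1,3-dipolar cycloaddition of a nitrile imine to a thiocarbonyl group.

Now read the structures atom by atom. In partner A, C7 carries the acetyl group and is triply bonded to N6. N6 carries the formal positive charge and is bonded to N5, which carries the formal negative charge and a methyl group. In partner B, C4 carries two methyl groups and is doubly bonded to S8. The product, `CC(=O)[C:7]1=[N:6][N:5](C)[C:4](C)(C)[S:8]1`, holds a ring of five atoms. Two bonds form, C7-S8 and N5-C4. S8-C4 drops to a single bond, and C7-N6 drops to a double bond.

What does the saddle point between these two ends look like? It has a single imaginary frequency of 158i cm-1, and the optimised structure shows C7-S8 at 2.62 Å and N5-C4 at 2.51 Å at the transition state. Set beside these are C7-S8 at 1.80 Å at the product end of the path and N5-C4 at 1.49 Å.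

How far has each new bond come? For this we turn to bond orders, and charges are IAO charges and bond orders are Wiberg bond orders in the IAO basis, at B3LYP-D3(BJ)/def2-SVP. C7-S8 has made 18% of its change in bond order at the transition state, and N5-C4 has made 16% of its change in bond order. Does one of the two stand out? At the transition state, C7-S8 and N5-C4 are about equally far along. And the bonds already present in the partners? Here we find a C7-N6 bond order of 2.07 at the transition state, an S8-C4 bond order of 1.66 and an N5-N6 bond order of 1.51. Where between the two ends does this point lie? The saddle point is early, and the path runs in one stage.

Which way has charge gone by then? Partner A has given up 0.07 e of charge at the transition state, and partner B has taken up 0.07 e of charge at the transition state.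

Only now can we ask how high the barrier is. What follows is electronic energy at ωB97M-V/def2-TZVP on geometries from B3LYP-D3(BJ)/def2-SVP in the gas phase wherever nothing else is named, with each barrier counted from the separated molecules. From the two molecules held apart, the calculation arrives at a barrier in electronic energy above the separated molecules at ωB97M-V/def2-TZVP//B3LYP-D3(BJ)/def2-SVP in the gas phase that comes to -0.8 kcal/mol. Beside this number stands a barrier in electronic energy above the complex of the two partners at ωB97M-V/def2-TZVP//B3LYP-D3(BJ)/def2-SVP in the gas phase that comes to 4.7 kcal/mol.

The minus sign means that the saddle point lies below the separated molecules, which first bind to a complex 5.5 kcal/mol below them.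

And where does the step end? It closes with a -68.2 kcal/mol reaction energy in electronic energy between the separate, relaxed molecules of the two sides at ωB97M-V/def2-TZVP//B3LYP-D3(BJ)/def2-SVP in the gas phase.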